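`C[C:9]1=[CH:1][C@H:6]2[C:10](=O)[O:7][C@@H:11]1[CH:2]=[C:5]2C(F)(F)F>>C[c:9]1[cH:1][cH:6][c:5](C(F)(F)F)[cH:2][cH:11]1.O=[C:10]=[O:7]`

`C[C:9]1=[CH:1][C@@H:6]2[C:10](=O)[O:7][C@H:11]1[CH:2]=[C:5]2c1ncco1>>C[c:9]1[cH:1][cH:6][c:5](-c2ncco2)[cH:2][cH:11]1.O=[C:10]=[O:7]`

The pair shown is made of two reactions of a single class: from left to right as drawn, a retro-Diels-Alder loss of carbon dioxide from the bicyclic adduct of a 2-pyrone and an alkyne each time.

Both the trifluoromethyl member and the oxazol-2-yl member have one bicyclic molecule on the left-hand side and two molecules on the right-hand side, and one of these two, carbon dioxide, is common to both members. The left-hand molecule contains a six-membered carbon ring with two ring double bonds and a methyl group. An ester bridge links the ring atoms C6 and C11: C6 carries the carbonyl carbon C10, and C11 carries the ester oxygen O7, which is bonded to C10. On the right-hand side the same six ring carbons form a benzene ring, and C10 and O7 stand in carbon dioxide. Two bonds break, C6-C10 and C11-O7, and no new pair of atoms is joined. O7-C10 rises to a double bond. The ring bonds C1-C9 and C5-C2 are drawn double on the left-hand side, and C6-C1, C6-C5, C9-C11 and C11-C2 are drawn single there; on the right-hand side all six are bonds of the benzene ring. The one group that is changed is the group on C5: a trifluoromethyl group in the trifluoromethyl member, and in the oxazol-2-yl member an oxazol-2-yl group, bonded through the ring carbon that lies between its oxygen and nitrogen. On both sides it sits on C5, an atom of the bonds C6-C5 and C5-C2 and next to C6, one end of the broken bond C6-C10. It stands two bonds from C11, one end of the broken bond C11-O7.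

Lower means further towards the negative; at 1.0 kcal/mol or less apart, two reaction energies are too close to call; gas phase and electronic energy are common to the four reaction energies; for both members the reaction energy is taken between the separate, relaxed molecules of the two sides, right-hand side less left-hand side; structures are not part of the comparison: reactants and products are those optimised at B3LYP-D3(BJ)/def2-SVP for both levels.

At B3LYP-D3(BJ)/def2-SVP, -47.0 kcal/mol is computed as the reaction energy of the trifluoromethyl member, -45.9 kcal/mol as that of the oxazol-2-yl member; the trifluoromethyl member's reaction energy is the lower of the two, by 1.1 kcal/mol.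

At ωB97M-V/def2-TZVP the trifluoromethyl member shows a reaction energy of -43.6 kcal/mol, the oxazol-2-yl member one of -42.5 kcal/mol; the two differ by 1.1 kcal/mol, with the trifluoromethyl member the lower.

Run the oxazol-2-yl member's reaction forwards and the trifluoromethyl member's backwards, on paper: the energy of that exchange is the oxazol-2-yl member's reaction energy less the trifluoromethyl member's.

Putting ωB97M-V/def2-TZVP in place of B3LYP-D3(BJ)/def2-SVP shifts the trifluoromethyl member's reaction energy by +3.4 kcal/mol and the oxazol-2-yl member's by +3.4 kcal/mol; the difference is +1.1 kcal/mol both times: unchanged to the tenth.

For 326 pairs from 245 reactions of the class, one reaction energy shifts by 3.7 kcal/mol and a pair's difference by 0.3 kcal/mol (median sizes); in eight pairs out of ten the difference changes by 0.6 kcal/mol at most; of 247 pairs with a lower member at B3LYP-D3(BJ)/def2-SVP, that member is still the lower at ωB97M-V/def2-TZVP in 227, the other one in none, and the call is too close in 20; that count includes this pair.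

For one more pair from the class, take the difference at ωB97M-V/def2-TZVP to be its value at B3LYP-D3(BJ)/def2-SVP: within 0.6 kcal/mol of that value eight times out of ten; of the 247 ranked pairs the ranking survives in 227; one reaction energy alone shifts by 3.7 kcal/mol in the median, at least double the 0.3 kcal/mol of a difference; what is measured is the change of level, not the error of either level.

In this pair the difference is the same to the tenth at both settings, within the rule's 0.6 kcal/mol; and the trifluoromethyl member keeps the lower reaction energy from B3LYP-D3(BJ)/def2-SVP to ωB97M-V/def2-TZVP.

How often such an estimate holds was counted on some computed cases of the class; for further cases it may hold less often.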